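`C[C@@:8](c1ccc(F)cc1)([CH3:9])[O:2][CH:1]=[O:5]`

What sits on the reacting atoms? C8 carries four groups and no hydrogen: a methyl group, a para-fluorophenyl ring, the methyl carbon C9 and the ester oxygen O2. C9 bears three hydrogens, one of them named H9. O2 links C8 to C1, and C1 bears one hydrogen and a double bond to O5, so the ester is a formate.

What is the step as drawn? With its labels it reads `C[C@@:8](c1ccc(F)cc1)([CH3:9])[O:2][CH:1]=[O:5]>>C[C:8](c1ccc(F)cc1)=[CH2:9].[O:2]=[CH:1][OH:5]`.

The step drawn here, read from left to right, is an ester pyrolysis (syn elimination of an acid from a carboxylic or carbonic ester).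

Which molecules take part? One molecule enters, the formate ester `CC(C)(OC=O)c1ccc(F)cc1`. Two molecules leave, the alkene `C=C(C)c1ccc(F)cc1` and formic acid `O=CO`.

Which bonds are made and lost? One bond forms, H9-O5. Two bonds break, H9-C9 and C8-O2. The hydrogen H9 thus passes from carbon C9 to the carbonyl oxygen O5, and the ester linkage at C8 is cut.

Which bonds change their order? C9-C8 rises to a double bond, leaving C8 with the methyl group and the aryl ring and C9 with two hydrogens. O2-C1 rises to a double bond, C1-O5 drops to a single bond, and O5 now bears the former H9 as the hydroxyl group of the acid.

What stays untouched? The other methyl group on C8, the aryl ring with its fluorine and the hydrogen on C1 keep all their bonds.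

What shape do the reacting atoms take at the saddle point? There they form a ring of six atoms: H9, C9, C8, O2, C1 and O5.

Both barriers are electronic energies in the gas phase, counted from the reactant at its lowest located minimum, on geometries from B3LYP-D3(BJ)/def2-SVP. At B3LYP-D3(BJ)/def2-SVP this step's barrier is 37.4 kcal/mol, at B3LYP-D3(BJ)/def2-TZVP 35.7 kcal/mol: a move by -1.7 kcal/mol. The 95 steps of its class computed alike show -1.0 kcal/mol in the median for that change, eight of ten between -1.9 kcal/mol and 0.0 kcal/mol: this step lies inside that span. A next step of this class computed alike: its barrier at B3LYP-D3(BJ)/def2-SVP plus the class's median, give or take 1.0 kcal/mol, is what to expect at B3LYP-D3(BJ)/def2-TZVP: it held in eight of ten or more of these steps. For this step too the sum came within the allowance: 36.4 kcal/mol, 0.7 kcal/mol from its barrier at B3LYP-D3(BJ)/def2-TZVP; with nothing added the two barriers lie 1.7 kcal/mol apart; this step is one of the 95 steps counted. B3LYP-D3(BJ)/def2-TZVP puts this step's barrier too low: on the same geometries ωB97M-V/def2-TZVP gives 43.8 kcal/mol.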